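A: `N/[C:6]([OH:7])=[C:1](\N)[CH:11]=O` and `N[C@@H:9]([CH:10]=O)[CH2:2]O` are the starting structures of the first reaction and of the second reaction, in the order of the drawings.

B: Take the alkene carbons C6 and C1, and say what each of them bears.

A: C6 carries an amino group and the hydroxyl group whose oxygen is O7. C1 carries the other amino group and a formyl group, whose carbon is C11. The two carbons are joined by a double bond, and every substituent on it is attached through nitrogen, oxygen or a carbonyl carbon.

B: O7 and C11 are not bonded at the start.

A: Correct, C6 and C1 lie between them. The products are `N[C:6]#[C:1]N` and `O=[CH:11][OH:7]`. C11-O7 forms, and the formyl group ends as formic acid, with the hydroxyl hydrogen still on O7. C1-C11 breaks and C6-O7 breaks. C6-C1 rises from a double to a triple bond, and each of its carbons keeps its amino group.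

B: Name the ring that O7 closes on its way to C11.

A: C6, O7, C11 and C1: the reacting atoms form a ring of four. All six bonds to hydrogen of the reactant are found again in the two products, four in the amino groups and two in formic acid.

B: Now the saturated aldehyde built around C9.

A: In the second reaction the reactant is a chain of three carbons. C9 is the stereocentre in the middle, with an amino group, one hydrogen, the formyl carbon C10 and the carbon C2. C2 is a methylene group that bears a hydroxyl group, and H2 is one of its two hydrogens.

B: Which bonds does H2 take part in?

A: C2-H2 breaks and C10-H2 forms. C9-C10 breaks, and the formyl group departs with H2 as formaldehyde, `O=[CH2:10]`. C9-C2 rises to a double bond. The result is `N/[CH:9]=[CH:2]/O`, an alkene with the amino group on C9 and the hydroxyl group on C2. Here too the reacting atoms form a ring of four: C9, C10, H2 and C2.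

B: Set the two formyl groups next to each other, with their neighbours.

A: The likenesses come from the drawings. Each reactant is one molecule with a formyl group, an amino group on the carbon that holds the formyl group, and a hydroxyl group on the carbon beside it. In each, the formyl carbon is cut from its carbon, picks up something from the next carbon along, and departs as a small carbonyl compound. The two carbons that stay behind gain one bond between them.

B: And the hydroxyl groups, do they play the same part?

A: They do not. In one reactant the hydroxyl group is what migrates, and formic acid is made. In the other it stays where it is, a hydrogen atom migrates, and formaldehyde is made. The backbones differ as well: an alkene with two amino groups ends as an alkyne, a saturated chain with one amino group ends as an alkene. Reading the migrating atoms off the drawings, in the second reaction a hydrogen is among the atoms whose bonds form or break, in the first reaction none is; both start from one molecule and end as more than one.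

B: Go on with the departure of the formyl group in both.

A: The level is ωB97M-V/def2-TZVP on geometries from B3LYP-D3(BJ)/def2-SVP in the gas phase throughout; each barrier is counted from the minimum at the reactant end of the path. A frequency calculation at B3LYP-D3(BJ)/def2-SVP gives the zero-point and thermal terms; the temperature is 298.15 K. The barrier of the first reaction, kind by kind, in kcal/mol: 71.9 (electronic energy), 70.2 (with zero-point energy), 69.9 (enthalpy), 70.7 (free energy, harmonic, 1 atm), 70.6 (free energy, low modes after Grimme, 1 M). From electronic energy to free energy, the second reaction's barrier in kcal/mol reads 68.2 (electronic energy), 65.4 (zero-point energy added), 64.9 (enthalpy), 66.2 (free energy, harmonic, 1 atm), 66.1 (free energy, low modes after Grimme, 1 M). A move of the standard state from 1 atm to 1 M changes neither free-energy barrier: one species goes in and one saddle point comes out in each reaction. Apart from the standard state, the last step moves the first reaction's barrier by about -0.1 and the second's by about -0.2 kcal/mol: the low modes' treatment after Grimme.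

B: Put the hydroxyl shift beside the hydrogen shift.

A: Setting the hydroxyl shift against the hydrogen shift, counted as the first reaction's barrier less the second's, the gap is +3.7 kcal/mol in electronic energy and +4.5 kcal/mol in free energy (low modes after Grimme, 1 M): it has moved by no more than 1.0 kcal/mol.

B: Place each ring of four among its relatives, beginning with the ring that holds O7.

A: For the transfer of the hydroxyl group, the first reaction's zero-point step, -1.7 kcal/mol, lies between the first and the last tenth of the 2,894 reactions from one molecule with no hydrogen among the atoms whose bonds form or break, whose changing bonds close a ring of four: median -1.9, first and last tenth -3.3 and -0.8 kcal/mol. With H2 travelling from C2 to C10, -2.8 kcal/mol is the second reaction's zero-point step; the 830 reactions from one molecule, where a hydrogen goes from carbon to carbon, have a median of -3.7, with the first tenth at -5.2 and the last at -2.7 kcal/mol: it lies between the two tenths.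

B: Now both formyl departures directly.

A: Hydroxyl transfer and hydrogen transfer compared directly, zero-point energy shifts the second reaction's barrier by -2.8 and the first reaction's by -1.7 kcal/mol; 1.1 kcal/mol lies between the two steps, and the lower one is the second reaction's. Counting bonds to hydrogen off the drawings gives six in the diamino alkene and seven in the amino alcohol; above 2,500 cm-1 the first reaction has six modes in the reactant and six at the saddle point, the second seven and six; in both the first count equals the number of bonds to hydrogen atoms.

B: C2-H2 is the bond to hydrogen that breaks.

A: Sorted by where the motion sits, of the two zero-point steps the modes above 2,500 cm-1 give -0.1 in the first reaction and -4.4 kcal/mol in the second, 4.3 kcal/mol apart, the lower in the second reaction; all other modes together give -1.6 in the first and +1.6 kcal/mol in the second. Seen beside other pairs, the zero-point step is the lower where a hydrogen is among the atoms whose bonds form or break, as in 78 of 100 pairs of this kind. The modes above 2,500 cm-1 are the stretches of the bonds to hydrogen; in the second reaction the one such bond that breaks has no stretch of that kind at the saddle point: it has become the motion over the barrier, which carries no zero-point energy: so the second reaction's barrier with zero-point energy falls.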